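Let us start with what is drawn. One partner is `CC(C)(C)[N+:6](=[CH2:8])[O-:4]`: N6 carries a tert-butyl group and a formal positive charge, it is doubly bonded to the methylene carbon C8, and it is singly bonded to O4, which carries the formal negative charge. The other partner is `FC(F)(F)[C:7]#[CH:5]`: an alkyne whose inner carbon C7 bears the trifluoromethyl group, while C5 is the terminal carbon with one hydrogen. The product is `CC(C)(C)[N:6]1[CH2:8][C:7](C(F)(F)F)=[CH:5][O:4]1`, a ring of five atoms in which the trifluoromethyl group sits on the carbon next to the methylene carbon and the ring oxygen is attached to the carbon that bears the hydrogen.

Reading the two sides against each other, we see two new bonds. C8-C7 forms, and O4-C5 forms. C8-N6 drops to a single bond, and the triple bond C7-C5 is drawn as a double bond in the product. At the transition state the reacting atoms form a ring of five atoms.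

What do we want to know? How do the two new bonds stand relative to each other at the top of the climb? Where on the path does the transition state lie? How high is it? And what does the ring look like at the product end?

We need conventions. For the bonds, by bond order is meant the Wiberg bond order in the IAO basis. For the energies, energies are given in electronic energy at B3LYP-D3(BJ)/def2-SVP in the gas phase, unless something else is named, and a barrier is counted from the complex of the two partners.

Now we walk along the path from the reactant end. As for its shape, along the path the bonds change in one stage. On the location of the top, the transition state lies at 41% of the stretch of the path in which the bonds change. We stop there and look at the two gaps that are closing, carbon to carbon on one side and oxygen to carbon on the other: 41% into the stretch of the path in which the bonds change, the electronic energy at B3LYP-D3(BJ)/def2-SVP in the gas phase stands at 10.2 kcal/mol above the complex of the two partners; C8-C7 is 2.20 Å long (bond order 0.32), O4-C5 is 2.07 Å long (0.34). On the question of the two new bonds, C8-C7 and O4-C5 are about equally far along at the transition state. And for the character of this saddle point, judged by how far the bond changes have come, the transition state is early.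

For the height of the climb, the geometry's own level has a barrier in electronic energy above the complex of the two partners at B3LYP-D3(BJ)/def2-SVP in the gas phase that comes to 10.2 kcal/mol. Right beside it we write the second level, which yields a barrier in electronic energy above the complex of the two partners at ωB97M-V/def2-TZVP//B3LYP-D3(BJ)/def2-SVP in the gas phase that comes to 12.8 kcal/mol.

Beyond the top we keep our eyes on the same two distances and ask where each passes the middle of its change. In the calculation, C8-C7 reaches half of its change at 54% of the stretch of the path in which the bonds change, and O4-C5 reaches half of its change at 58% of that stretch.

What remains is the product end of the stretch. There we look at the closed ring, at the lengths of the two new bonds in it, and at where the energy has arrived: 99% into the stretch of the path in which the bonds change, the electronic energy at B3LYP-D3(BJ)/def2-SVP in the gas phase stands at 35.6 kcal/mol below the complex of the two partners; C8-C7 is 1.55 Å long (bond order 0.95), O4-C5 is 1.40 Å long (1.05).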